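Look at the drawing with me, the same one the forecaster had in front of it: `[CH:4]#[N+:7][CH2-:5].COC[C:9]1=[CH:1]CCC1>>COC[C@:9]12CCC[C@H:1]1[CH2:5][N:7]=[CH:4]2`. The forecaster thought of C5 as a carbanion-like end that would push electrons into the alkene.

As drawn, from left to right, this step is a 1,3-dipolar cycloaddition of a nitrile ylide to an alkene.

Partner A is `[CH:4]#[N+:7][CH2-:5]`, which bears C4, C5 and N7, and partner B is `COC[C:9]1=[CH:1]CCC1`, which bears C1 and C9. Before you read any number, fix the atoms in your head. In partner A, C4 carries one hydrogen and is triply bonded to N7, which bears the positive charge. C5 is the methylene end and bears the negative charge. Partner B is a ring of five carbons with one double bond. That double bond joins C9 and C1. C9 bears the methoxymethyl group, and C1 carries one hydrogen. Which bonds must change? C4-C9 forms, C5-C1 forms, C4-N7 drops from a triple to a double bond, and C9-C1 drops to a single bond, so a new ring closes across the old one.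

Now follow the forecaster from there. The forecaster judged the dipole reactive enough to attack an alkene with no acceptor on it. It reasoned that the incoming C4 would meet a carbon already carrying three substituents. It concluded that C5 would attack C1 while C4-C9 would trail. The forecaster expected a short C5-C1 distance at the saddle point and a long C4-C9 distance there. Both distances should stay long next to finished bonds, and the alkene should be only slightly pyramidalised. The forecaster concluded that the saddle point would come early. The forecaster reasoned that an entropic cost would sit on top of the electronic barrier, and it judged the free-energy barrier from the two.

So what does the calculation find? The saddle point has a single imaginary frequency of 398i cm-1, and the path runs in one stage.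

Which distance should you check? Start with the optimised structure, which has C4-C9 measuring 2.43 Å at the transition state. The forecast of 2.60 Å for C4-C9 is 0.17 Å longer than the calculated value.

Its partner in the ring closure comes with C5-C1 measuring 2.45 Å. The forecast of 2.22 Å for C5-C1 is 0.23 Å shorter than the calculated value.

For scale, you have C4-C9 measuring 1.52 Å at the product end of the path and C5-C1 measuring 1.56 Å. And how does the motion across the saddle divide between the two? C4-C9 makes up 45% of the stretching of the two forming bonds in the imaginary mode, and C5-C1 makes up 55% of the stretching of the two forming bonds in the imaginary mode.

How far have the bonds come? For that question you turn to bond orders, and charges are IAO charges and bond orders are Wiberg bond orders in the IAO basis, at B3LYP-D3(BJ)/def2-SVP. At the saddle point you find a bond order of 0.22 for C4-C9 at the transition state and a bond order of 0.24 for C5-C1. Two neighbouring bonds complete the view, with a bond order of 1.60 for C9-C1 and a bond order of 1.46 for N7-C5. C4-C9 has covered 23% of the way to its product bond order, and C5-C1 has covered 25% of the way to its product bond order. On average the two forming bonds stand at 24% of their change in bond order. Along the path C5-C1 and C4-C9 change together, and C5-C1 and C4-C9 are about equally far along at the transition state. So the forecast of a short C5-C1 and a long, trailing C4-C9 does not hold. The blind forecast that the transition state would be early holds: the saddle point is early.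

Now for the energies, and you need the ground rules for them: here the level is ωB97X-D/def2-TZVP//B3LYP-D3(BJ)/def2-SVP in the gas phase, energies are told in free energy (low modes after Grimme, 1 atm) and a barrier is measured from the complex of the two partners, save where something else is named. What does the whole step deliver? The path from end to end comes with a reaction energy of -60.5 kcal/mol between the minima at the two ends of the path, in free energy (low modes after Grimme, 1 atm) at ωB97X-D/def2-TZVP//B3LYP-D3(BJ)/def2-SVP in the gas phase.

What does it cost to reach the saddle point? Partner A asks for 11.5 kcal/mol of electronic energy to distort partner A into its transition-state shape at B3LYP-D3(BJ)/def2-SVP in the gas phase. Partner B asks for 5.8 kcal/mol of electronic energy to distort partner B into its transition-state shape at B3LYP-D3(BJ)/def2-SVP in the gas phase. Once both are bent into shape, they meet with an electronic interaction energy of -12.1 kcal/mol between the two distorted partners at the transition state at B3LYP-D3(BJ)/def2-SVP in the gas phase. The 11.5 kcal/mol of electronic energy to distort partner A, the 5.8 kcal/mol of electronic energy to distort partner B and the electronic interaction energy of -12.1 kcal/mol between them add up to the barrier of 5.2 kcal/mol in electronic energy above the separated molecules at B3LYP-D3(BJ)/def2-SVP in the gas phase.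

One question remains for you: how high is the climb from the complex? The calculation gives a 16.5 kcal/mol barrier above the complex of the two partners, in free energy (low modes after Grimme, 1 atm) at ωB97X-D/def2-TZVP//B3LYP-D3(BJ)/def2-SVP in the gas phase. The blind forecast of 15.0 kcal/mol for the barrier in free energy (low modes after Grimme, 1 atm) above the complex of the two partners at ωB97X-D/def2-TZVP//B3LYP-D3(BJ)/def2-SVP in the gas phase lies 1.5 kcal/mol under the calculated value and counts as a hit.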